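`CC(=O)OC[C:4]1([C:3](=[O:5])[N-:9][Cl:1])CCC1`

C4-N9 has to form, and C4-C3 and N9-Cl1 have to break. Start from the drawing alone: `CC(=O)OC[C:4]1([C:3](=[O:5])[N-:9][Cl:1])CCC1>>CC(=O)OC[C:4]1([N:9]=[C:3]=[O:5])CCC1.[Cl-:1]`. The step drawn here, read from left to right, is a Hofmann rearrangement of an N-haloamide anion to an isocyanate and a halide ion. The left-hand species holds a four-membered carbon ring and an ester group. C4 belongs to that ring and carries C3 and the side chain with the ester group. C3 is double-bonded to O5 and single-bonded to N9. N9 bears the negative formal charge and holds Cl1. On the right, N9 stands on C4, C3 is double-bonded to both N9 and O5, and Cl1 has become a free chloride ion. C3-N9 rises to a double bond. The ring and the ester group appear unchanged on both sides of the arrow.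

The drawing alone leaves the path open: how high the crest is, where the transition state lies and in which order the bonds go. A sceptic asks for the terms of every number before accepting one. The setting, unless another is named: electronic energy, B3LYP-D3(BJ)/ma-def2-SVP (with p functions on hydrogen), a conductor-like polarizable continuum model of water, with a barrier measured from the minimum at the reactant end of the path; the geometries were optimised in that medium too. By bond order is meant the Wiberg bond order in the IAO basis, by charge the IAO charge.

Take N9: how far does it stand from C4, how firmly does it hold Cl1, and what of C4-C3? The point at 2% of the stretch of the path in which the bonds change has an electronic energy at B3LYP-D3(BJ)/ma-def2-SVP (with p functions on hydrogen) in a conductor-like polarizable continuum model of water of 5.0 kcal/mol above the minimum at the reactant end of the path, with 2.35 Å for C4-N9 (bond order 0.04), 1.58 Å for C4-C3 (0.86), 1.99 Å for N9-Cl1 (0.82).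

How high is the crest of this path? The calculation finds a 14.5 kcal/mol barrier at B3LYP-D3(BJ)/ma-def2-SVP (with p functions on hydrogen) in a conductor-like polarizable continuum model of water, in electronic energy, above the minimum at the reactant end of the path. Beside it stands a 21.6 kcal/mol barrier at ωB97M-V/def2-TZVP//B3LYP-D3(BJ)/ma-def2-SVP (with p functions on hydrogen) in a conductor-like polarizable continuum model of water, in electronic energy, above the minimum at the reactant end of the path.

Where does the transition state lie? 34% of the stretch of the path in which the bonds change lies before the transition state. And what kind of transition state is it? Judged by how far the bond changes have come at the transition state, 42% on average (under 40% early, over 60% late), the transition state is central; the per cent of the stretch says where it lies on the way, which is another measure.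

Do the bonds change together or one after the other? Along the path C4-N9 lags behind N9-Cl1. Which is ahead at the transition state, C4-N9 or N9-Cl1? At the transition state, C4-N9 is less advanced than N9-Cl1. And N9-Cl1 against C4-C3? At the transition state, N9-Cl1 is further along than C4-C3. At which point of the stretch does N9-Cl1 reach the midpoint of its change? N9-Cl1 reaches half of its change at 28% of the stretch of the path in which the bonds change. And C4-C3? C4-C3 reaches half of its change at 40% of that stretch. And C4-N9? C4-N9 reaches half of its change at 55% of that stretch. The path has a single stage.

Now go back to N9 and check what it is bonded to: does C4 hold it, has Cl1 gone, and how far is C3 from C4? The point at 97% of the stretch of the path in which the bonds change has an electronic energy at B3LYP-D3(BJ)/ma-def2-SVP (with p functions on hydrogen) in a conductor-like polarizable continuum model of water of 30.6 kcal/mol below the minimum at the reactant end of the path, with 1.50 Å for C4-N9 (bond order 0.87), 2.16 Å for C4-C3 (0.05), 3.10 Å for N9-Cl1 (0.01). At 97% of that stretch the path is not yet at its end: the energy there lies 16.7 kcal/mol above the minimum at the product end of the path. The step comes with a reaction energy of -47.3 kcal/mol at B3LYP-D3(BJ)/ma-def2-SVP (with p functions on hydrogen) in a conductor-like polarizable continuum model of water, in electronic energy, between the minima at the two ends of the path. With the geometries unchanged, a better level, ωB97M-V/def2-TZVP, gives this step a reaction energy of -39.5 kcal/mol.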